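I begin at the reactant end of the path, where every bond stands as drawn. The reaction as drawn is `Cl/[CH:1]=[CH:8]\[CH2:4][N:9]=[N+:2]=[N-:6]>>Cl[C@@H:1]([N:6]=[N+:2]=[N-:9])[CH:8]=[CH2:4]`. I read the left side atom by atom. C1 carries the chlorine and is double-bonded to C8. C8 is joined to C4, a methylene carbon. C4 holds N9, and N9, N2 and N6 make up the azide group. N2 is the middle nitrogen with the formal plus charge, and N6 is the outer nitrogen with the formal minus charge. I count six atoms along the chain from C1 to N6.

Now I read the right side. C1 still carries the chlorine, and it now holds N6 as well. N6, N2 and N9 make up the azide group again. N2 is still the middle nitrogen with the formal plus charge, and N9 is now the outer nitrogen with the formal minus charge. C8 is double-bonded to C4, and C4 is a terminal methylene carbon.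

As drawn, from left to right, this step is a [3,3]-sigmatropic shift of an allylic azide (Winstein rearrangement).

I write down what has to change. N6-C1 forms. N9-C4 breaks. C4-C8 rises to a double bond. C8-C1 drops to a single bond. The chlorine stays on C1 on both sides of the arrow.

Before I follow the path, I fix my conventions. Unless something else is named, an energy here is an electronic energy at B3LYP-D3(BJ)/def2-SVP in the gas phase, and a barrier is counted from the minimum at the reactant end of the path. By bond order is meant the Wiberg bond order in the IAO basis, by charge the IAO charge.

I start with the two bonds that are drawn as forming and breaking, N6-C1 and N9-C4. 24% into the stretch of the path in which the bonds change, the electronic energy at B3LYP-D3(BJ)/def2-SVP in the gas phase stands at 21.6 kcal/mol above the minimum at the reactant end of the path; N6-C1 is 2.40 Å long (bond order 0.12), N9-C4 is 1.81 Å long (0.66).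

I move on to the top of the climb. Where does the transition state lie? The transition state lies at 50% of the stretch of the path in which the bonds change. How high is that top? The calculation finds a 28.4 kcal/mol barrier in electronic energy above the minimum at the reactant end of the path at B3LYP-D3(BJ)/def2-SVP in the gas phase. Beside it stands a 30.4 kcal/mol barrier in electronic energy above the minimum at the reactant end of the path at ωB97M-V/def2-TZVP//B3LYP-D3(BJ)/def2-SVP in the gas phase.

I stay at the top for one more question. Which of the two bonds has come further there? N9-C4 is further along than N6-C1 at the transition state.

Now I look at the whole stretch. Do the two bonds change together, or one after the other? Along the path N6-C1 lags behind N9-C4. I pin each bond to its own place on the path. N9-C4 reaches half of its change at 38% of the stretch of the path in which the bonds change, and N6-C1 reaches half of its change at 62% of that stretch.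

I go past the top and return to N6-C1 and N9-C4. 97% into the stretch of the path in which the bonds change, the electronic energy at B3LYP-D3(BJ)/def2-SVP in the gas phase stands at 10.7 kcal/mol above the minimum at the reactant end of the path; N6-C1 is 1.51 Å long (bond order 0.92), N9-C4 is 2.61 Å long (0.05).

The point at 97% of that stretch is not the path's end: its energy stands 9.9 kcal/mol above the minimum at the product end of the path. The calculation gives a reaction energy in electronic energy between the minima at the two ends of the path at B3LYP-D3(BJ)/def2-SVP in the gas phase that comes to 0.8 kcal/mol.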